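Bonds to make in `C[C:2](=[O:7])[C:9](c1cccnc1)=[C:3]=[O:4].C[C:1]#[C:5]C>>C[c:2]1[o:7][c:1](C)[c:5](C)[c:3](=[O:4])[c:9]1-c1cccnc1`: O7-C1 and C3-C5 form, and no bond breaks outright. Everything else is reshuffling among atoms that stay bonded, so note to self: read the ketene partner carefully. There C9 carries the pyridine ring and stands between two carbons. One is C2, which holds a methyl group and is double-bonded to O7. The other is C3, the middle carbon of the ketene unit, double-bonded to both C9 and O4. That makes O7, C2, C9, C3 a chain of four atoms with a double bond at each end, and its end atoms are O7 and C3. The butyne partner brings C1 and C5, triple-bonded to each other, each with one methyl group. Both alkyne carbons look alike, so swapping them gives the same product as drawn.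

Now join the ends: O7 takes C1 and C3 takes C5. O7-C2 drops to a single bond, C9-C3 drops to a single bond, C1-C5 drops to a double bond, and C2-C9 rises to a double bond. Quick tally as a check: three bonds each give up one electron pair, and those three pairs go into the two new bonds and into C2-C9. Nothing is left over. The product ring runs C2, O7, C1, C5, C3, C9. It is a six-membered ring with one ring oxygen, a pyranone, with O4 as the ketone oxygen on C3, methyl groups on C2, C1 and C5, and the pyridine ring still on C9.

How high is the barrier to this ring closure?

No structure was relaxed in a solvent: each number there rests on single points at the gas-phase geometries and is set against the gas phase; energies are electronic, at B3LYP-D3(BJ)/def2-SVP, the barrier counted from the complex of the two partners; 0.5 kcal/mol or less counts as about the same. The calculation gives this step a barrier of 21.5 kcal/mol in the gas phase. With the conductor-like model, acetonitrile lowers the barrier by 0.9 kcal/mol; toluene lowers it by 0.5 kcal/mol: the second counts as about the same as in the gas phase. With SMD, acetonitrile lowers the barrier by 0.8 kcal/mol; toluene lowers it by 0.9 kcal/mol. The conductor-like model and SMD lie within 0.5 kcal/mol of each other in the barrier, for each solvent. The charges are IAO charges. The labelled atoms are the alkyne carbons C1 and C5 plus C2, C3, C9, O4 and O7 of the ketene partner: at them O7-C1 and C3-C5 form, O7-C2 and C9-C3 drop to a single bond, C1-C5 drops to a double bond, C2-C9 rises to a double bond, and C3-O4 is drawn double on both sides. At the transition state the labelled atoms bear about as much charge, signs aside, as at the reactant end of the path. Of every 100 steps computed alike whose labelled atoms bear about as much charge, signs aside, at the transition state, acetonitrile in the conductor-like model lowers the barrier in 46, leaves it about the same in 36 and raises it in 18: this step is one of the 46 with the lower barrier; in SMD acetonitrile lowers this step's barrier.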